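In the reaction `[CH3:3][OH:4].CC(C)[N:8]=[C:1](C)C>>[CH2:3]=[O:4].CC(C)[NH:8][CH:1](C)C`, the imine carbon C1 carries two methyl groups, and the imine nitrogen N8 carries an isopropyl group, whose carbon next to N8 bears two methyl groups and one hydrogen. This imine is the one of acetone with isopropylamine, and a double bond joins C1 to N8. The alcohol is methanol: its carbon C3 bears three hydrogens, H3 among them, and its oxygen O4 bears H4. Neither C3 nor O4 carries any group other than these hydrogens and each other. Two hydrogens pass from the alcohol to the imine. H3 moves from carbon to carbon: H3-C3 breaks and H3-C1 forms. H4 moves from oxygen to nitrogen: O4-H4 breaks and H4-N8 forms. C3-O4 rises to a double bond in the product formaldehyde, and C1-N8 drops to a single bond in the other product, diisopropylamine, a secondary amine. Of this reaction's class 54 reactions are computed by us and summarised on a card (the numbers of one class's reactions, counted together); each is, as drawn, an uncatalysed transfer of two hydrogens from an alcohol to an imine; all of them pair an alkanol, a primary alcohol, or a secondary alcohol with a methyl group on the carbinol carbon, with an imine of formaldehyde, an N-methyl aldimine of another aldehyde or an imine of acetone; each holds 7 to 11 non-hydrogen atoms in all. The level is ωB97M-V/def2-TZVP//B3LYP-D3(BJ)/def2-SVP in the gas phase, the energies are electronic, and a barrier counts from the separated molecules. Half of the card's barriers lie under 29.4 kcal/mol, half over it; the middle eight tenths reach from 28.1 kcal/mol to 31.3 kcal/mol. The card's test on itself: each member is left out in turn and given the median of the others; the mean absolute error is 1.0 kcal/mol, and 85% of the estimates lie within two kcal/mol. Left out in its turn, this reaction is given 29.5 kcal/mol. This reaction's own calculation finds a barrier of 28.6 kcal/mol. Of the card's barriers eight in ten fill a range, and this one lies inside it. The estimate stands 0.9 kcal/mol too high, which is about as large as the 1.0 kcal/mol that the card errs by on the mean. At the saddle point, eight of ten of the card's reactions show H3-C1 at 1.51 Å to 1.54 Å; estimate 1.53 Å, calculation 1.56 Å; eight of ten of the card's reactions show H4-N8 at 1.10 Å to 1.16 Å; estimate 1.14 Å, calculation 1.09 Å; eight of ten of the card's reactions show H3-C3 at 1.26 Å to 1.29 Å; estimate 1.28 Å, calculation 1.26 Å; eight of ten of the card's reactions show O4-H4 at 1.32 Å to 1.47 Å; estimate 1.37 Å, calculation 1.51 Å.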